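Look first at what sits on the reacting atoms. In `C1CC1[C:4]#[N+:1][O-:8]` the carbon C4 carries a cyclopropyl ring, and next to it come N1 with a formal positive charge and O8 with a formal negative one. In `CS[CH:3]=[CH2:7]` the methylthio group stands on C3, and C7 is the unsubstituted methylene end. What has to happen? C4-C3 forms and O8-C7 forms, and the reacting atoms make a ring of five atoms at the transition state. The product `CS[C@H:3]1[C:4](C2CC2)=[N:1][O:8][CH2:7]1` has the methylthio carbon next to the carbon that bears the cyclopropyl ring.

How high would you put the climb with no computer at hand? The forecaster judged this way of joining the ends to be the less common one, so it expected a somewhat elevated barrier compared with additions of this type. The forecaster reasoned that trading pi bonds for two sigma bonds should release a great deal of energy.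

Now you need a convention: what follows is electronic energy at ωB97M-V/def2-TZVP on geometries from B3LYP-D3(BJ)/def2-SVP in the gas phase wherever nothing else is named, with each barrier counted from the separated molecules. For this saddle point the calculation finds a 15.6 kcal/mol barrier in electronic energy above the separated molecules at ωB97M-V/def2-TZVP//B3LYP-D3(BJ)/def2-SVP in the gas phase. On the climb, the blind forecast of 17.0 kcal/mol for the barrier in electronic energy above the separated molecules at ωB97M-V/def2-TZVP//B3LYP-D3(BJ)/def2-SVP in the gas phase lies 1.4 kcal/mol over the calculated value and counts as a hit. The energy of the whole step comes next: the blind forecast of -48.0 kcal/mol for the reaction energy in electronic energy between the separate, relaxed molecules of the two sides at ωB97M-V/def2-TZVP//B3LYP-D3(BJ)/def2-SVP in the gas phase lies 0.2 kcal/mol over the calculated value and counts as a hit.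

Is that the only number you can call the barrier? Go through the kinds of energy. Zero-point energy is the vibrational energy that a molecule keeps even in its lowest state. Adding it, you get a 16.4 kcal/mol barrier in electronic energy with zero-point energy above the separated molecules at ωB97M-V/def2-TZVP//B3LYP-D3(BJ)/def2-SVP in the gas phase. The enthalpy version is a 15.9 kcal/mol barrier in enthalpy above the separated molecules at ωB97M-V/def2-TZVP//B3LYP-D3(BJ)/def2-SVP in the gas phase. Then comes free energy, where you have a 28.6 kcal/mol barrier in free energy (harmonic, 1 atm) above the separated molecules at ωB97M-V/def2-TZVP//B3LYP-D3(BJ)/def2-SVP in the gas phase. Treat the low modes differently and change the standard state, and the same saddle point shows a 27.5 kcal/mol barrier in free energy (low modes after Grimme, 1 M) above the separated molecules at ωB97M-V/def2-TZVP//B3LYP-D3(BJ)/def2-SVP in the gas phase.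

From where else can you count? The two partners form a complex on their way in, and taking it as the start leaves you with a 21.0 kcal/mol barrier in electronic energy above the complex of the two partners at ωB97M-V/def2-TZVP//B3LYP-D3(BJ)/def2-SVP in the gas phase.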